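In `COC(=O)O[C:2]#[C:8][CH2:4][O:5][CH:3]=[CH2:6]>>COC(=O)O[C:2]([CH2:6][CH:3]=[O:5])=[C:8]=[CH2:4]`, the alkyne carbon C2 bears the oxygen of a methyl carbonate group, and the alkyne carbon C8 bears the methylene carbon C4, which is bonded to O5. That oxygen carries a vinyl group, whose inner carbon C3 has one hydrogen and whose terminal carbon C6 has two. The step drawn here, read from left to right, is a propargyl Claisen-type [3,3]-sigmatropic rearrangement to an allene.

The reactant holds the reacting atoms in an open chain, in the sequence C2, C8, C4, O5, C3, C6. The carbonate oxygen lies outside this chain and is attached to its end atom C2. The two ends of the chain, C2 and C6, share no bond in the reactant. At the saddle point the reacting atoms form a ring of six atoms. One bond forms and one breaks: the new C6-C2 bond joins the two chain ends, and the O5-C4 bond is lost. The other four bonds on the list of changes alter their order. C3-O5 rises to a double bond, and C4-C8 rises to a double bond. C6-C3 drops to a single bond, and C8-C2 drops to a double bond. No hydrogen moves: C4 and C6 each bear two hydrogens on both sides of the arrow, and C3 bears one. What is new in the product, `[CH2:4]=[C:8]=[C:2]([CH2:6][CH:3]=[O:5])OC(=O)OC`, is an aldehyde at C3 and an allene running over C2, C8 and C4, with the methylene carbon C6 linking C2 to C3 and the carbonate oxygen still on C2.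

In this class one molecule passes through the saddle point; level, geometries and harmonic frequencies: B3LYP-D3(BJ)/def2-SVP, gas phase; both barriers count from the reactant at its lowest located minimum. Vibrations keep half a quantum each even at absolute zero: the zero-point energy; its change on the way to the saddle point goes into the barrier. 23.9 kcal/mol in electronic energy, 22.7 kcal/mol with zero-point energy: a correction of -1.2 kcal/mol. In the 177 reactions counted for this class the median correction is -1.8 kcal/mol, four in five from -2.0 kcal/mol to -1.1 kcal/mol. For a further reaction of the class: its electronic barrier less 1.8 kcal/mol, margin 0.7 kcal/mol: enough in at least four of five counted reactions. 23.9 kcal/mol less 1.8 kcal/mol leaves 22.1 kcal/mol; computed: 22.7 kcal/mol; the gap, 0.6 kcal/mol, lies inside the margin.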